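The forecaster could see the structures, the bonds that change, the level and the medium, and it could see no number of the calculation. As drawn, from left to right, this step is a 1,3-dipolar cycloaddition of an azimine to an alkene. Here partner A is `C/[N:2]=[N+:8](\C)[N-:3]C(C)=O`, which bears N2, N3 and N8, and partner B is `[CH2:5]=[CH:6]OC`, which bears C5 and C6. In partner A, N8 carries a methyl group and the formal positive charge. It stands between N2, which carries the second methyl group, and N3, which carries an acetyl group and the formal negative charge. In partner B, C6 carries the methoxy group and C5 is the terminal methylene end. As drawn, N2-C5 and N3-C6 form, N2-N8 drops to a single bond, C5-C6 drops to a single bond, and a five-membered ring closes.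

From these structures the forecaster reasoned that the methoxy group would donate into the double bond. It expected C5 to be the nucleophilic end and C6 to be the carbon best able to carry positive charge. The forecaster argued that the acetyl group would draw electron density from N3 and make its lone pair less available. It thought that N2 would then be the electrophilic terminus. The forecaster expected C5 to attack N2, and it pictured N2-C5 as well advanced at the transition state, while it pictured N3-C6 as still long. The forecaster judged the two partners to be well matched in polarity and the charge-separated three-nitrogen chain to be reactive; it inferred the height of the barrier from these two points. The forecaster concluded that the transition state should lie early because both forming bonds would still be long and the ring would be open.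

The calculation now takes up these questions one at a time. Along the path the bonds change in one stage. The reacting atoms form a ring of five atoms at the transition state, endo in shape, with a single imaginary frequency of 357i cm-1. N2-C5 makes up 56% of the stretching of the two forming bonds in the imaginary mode, and N3-C6 makes up 44% of the stretching of the two forming bonds in the imaginary mode. The optimised structure has N2-C5 measuring 2.12 Å at the transition state, and the forecast of 2.05 Å for N2-C5 was 0.07 Å too short, which counts as a hit. The second forming bond shows N3-C6 measuring 2.23 Å. The forecast of 2.50 Å for N3-C6 was 0.27 Å too long. The ring to be reached has N2-C5 measuring 1.46 Å at the product end of the path and N3-C6 measuring 1.47 Å.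

The frontier orbitals come next, with the HOMO of partner B at -6.1 eV at B3LYP-D3(BJ)/def2-SVP and the LUMO of partner A at -1.7 eV at B3LYP-D3(BJ)/def2-SVP. The gap from the HOMO of partner B to the LUMO of partner A at B3LYP-D3(BJ)/def2-SVP, 4.4 eV, is smaller than the gap from the HOMO of partner A to the LUMO of partner B at B3LYP-D3(BJ)/def2-SVP, 7.1 eV. The charges are IAO charges and the bond orders are of Wiberg's kind, in the IAO basis, at B3LYP-D3(BJ)/def2-SVP. Partner B has given up 0.12 e of charge at the transition state. The forming bonds carry a bond order of 0.40 for N2-C5 at the transition state and a bond order of 0.28 for N3-C6. Among the bonds of the two partners, the computed structure has a bond order of 1.31 for N2-N8, a bond order of 1.19 for N8-N3 and a bond order of 1.47 for C5-C6. How far has the step come at this point? On average the two forming bonds stand at 35% of their change in bond order, with a synchronicity of 0.86 at the transition state. The blind forecast that the transition state would be early holds: the transition state is early.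

The energies remain. The level is ωB97M-V/def2-TZVP//B3LYP-D3(BJ)/def2-SVP in the gas phase and the energies are given in electronic energy, unless something else is named; a barrier is counted from the complex of the two partners. The path as a whole carries a -41.4 kcal/mol reaction energy in electronic energy between the minima at the two ends of the path at ωB97M-V/def2-TZVP//B3LYP-D3(BJ)/def2-SVP in the gas phase. The climb comes out as a barrier in electronic energy above the complex of the two partners at ωB97M-V/def2-TZVP//B3LYP-D3(BJ)/def2-SVP in the gas phase that comes to 15.4 kcal/mol. The blind forecast of 14.0 kcal/mol for the barrier in electronic energy above the complex of the two partners at ωB97M-V/def2-TZVP//B3LYP-D3(BJ)/def2-SVP in the gas phase was 1.4 kcal/mol too low, which counts as a hit.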